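`CCOC(=O)[C:1](=[O:9])[CH2:3][SiH:7](C)C`

Si7-O9 has to be made and Si7-C3 has to be broken to get from one side to the other of `CCOC(=O)[C:1](=[O:9])[CH2:3][SiH:7](C)C>>CCOC(=O)[C:1]([O:9][SiH:7](C)C)=[CH2:3]`.

The step drawn here, read from left to right, is a 1,3-shift of a silyl group from carbon to oxygen.

What is the molecule on the left? It is an ethyl ester whose carbonyl carbon is bonded to C1, a ketone carbon with a double bond to O9. The other neighbour of C1 is C3, a methylene carbon with two hydrogens. C3 is also bonded to Si7, which carries one hydrogen and two methyl groups. O9 has C1 as its only partner, and the path from O9 to Si7 runs through C1 and C3.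

What is the molecule on the right? It is an isomer of the first, and an ethyl ester again. C1 now has three neighbours: the ester carbon, O9 and C3. O9 links C1 to Si7, and C3 is a methylene end.

What becomes of the bonds between C1 and its two reacting neighbours? C1-O9 drops to a single bond. C3-C1 rises to a double bond.

Reaction energies are differences between the reactant and the product, each at its lowest located minimum; electronic energies in the gas phase are used throughout; both levels are run on one set of geometries, from B3LYP-D3(BJ)/def2-SVP. At B3LYP-D3(BJ)/def2-SVP this step's reaction energy is -12.8 kcal/mol; at ωB97M-V/def2-TZVP it is -13.7 kcal/mol, a shift of -0.9 kcal/mol. Over 203 counted steps of this class, shifts run from -2.6 kcal/mol to -0.4 kcal/mol in eight cases of ten, with a median of -1.8 kcal/mol; this step, one of those counted, lies inside that span. For a further step in this class, take 1.8 kcal/mol off its reaction energy at B3LYP-D3(BJ)/def2-SVP to estimate the one at ωB97M-V/def2-TZVP, usually to within 1.4 kcal/mol, as far as that span reaches from the median; that margin is on the change of level alone. This step by the rule: -12.8 kcal/mol less 1.8 kcal/mol comes to -14.6 kcal/mol; at ωB97M-V/def2-TZVP the calculation gives -13.7 kcal/mol; 0.9 kcal/mol apart, inside the margin.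

How often such an estimate holds was counted on some computed cases of the class; for further cases it may hold less often.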